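How much does the barrier of this step depend on the level of theory?

Let us start from what is drawn: `O=c1o[cH:6][cH:8][cH:3][cH:5]1.COC(=O)[C:2](Br)=[CH2:4]>>COC(=O)[C@:2]1(Br)[C@H:6]2OC(=O)[C@H:5]([CH:3]=[CH:8]2)[CH2:4]1`. In the pyrone ring, C5 stands next to the ring carbonyl carbon and C6 next to the ring oxygen, with C3 and C8 between them. In the alkene, C2 carries both the bromine and the ester group, while C4 is a methylene end. As drawn, from left to right, this step is a Diels-Alder reaction of a 2-pyrone with an alkene. Two bonds form, C5-C4 and C6-C2. C4-C2 drops to a single bond, and C3-C8 rises to a double bond. The carbonyl carbon and ring oxygen of the pyrone stay in place as a link between C5 and C6.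

The saddle point and the minima on both sides were optimised at B3LYP-D3(BJ)/def2-SVP, and every other level is a single point on those structures. The saddle point is s-cis: the non-reacting carbonyl group on C2 has its oxygen on the same side of its bond to C2 as the double bond C4-C2. Two questions are open now. How high is the barrier at each level, and what does the reaction energy come to at each?

The setting, unless another is named: electronic energy, B3LYP-D3(BJ)/def2-SVP, the gas phase; a barrier is measured from the separated molecules. For the barrier of this step, one set of structures, the saddle point and the minima on both sides as optimised at B3LYP-D3(BJ)/def2-SVP, gives a barrier in electronic energy above the separated molecules in the gas phase of 12.9 kcal/mol at B3LYP-D3(BJ)/def2-SVP, 24.7 kcal/mol at B3LYP/def2-SVP and 14.2 kcal/mol at M06-2X/6-31G(d).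

Now the reaction energies, on the same structures. The step has a reaction energy in electronic energy between the separate, relaxed molecules of the two sides at B3LYP-D3(BJ)/def2-SVP in the gas phase that comes to -26.3 kcal/mol. The first single point yields a reaction energy in electronic energy between the separate, relaxed molecules of the two sides at B3LYP/def2-SVP//B3LYP-D3(BJ)/def2-SVP in the gas phase that comes to -15.5 kcal/mol. Next comes a reaction energy in electronic energy between the separate, relaxed molecules of the two sides at M06-2X/6-31G(d)//B3LYP-D3(BJ)/def2-SVP in the gas phase that comes to -32.3 kcal/mol.

One more question remains: by how much does each barrier differ from the one at the geometry's own level? Take the dispersion term to begin with: at B3LYP-D3(BJ)/def2-SVP, in electronic energy, the D3(BJ) dispersion term lowers the barrier, counted from the separated molecules, by 11.8 kcal/mol. Turning to the remaining level, set against B3LYP-D3(BJ)/def2-SVP, M06-2X/6-31G(d)//B3LYP-D3(BJ)/def2-SVP raises the barrier, counted from the separated molecules, by 1.3 kcal/mol, both in electronic energy in the gas phase.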